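The question: how high is the barrier to this step at each level of theory applied to one set of structures, and how far does each level stand from the level of the geometry?

On the left of `c1cc([C:2]2=[CH:13][CH:4]=[CH:7][CH2:1][CH2:12]2)ccn1.[CH:9]#[CH:5]>>c1cc(-[c:2]2[cH:12][cH:1][cH:7][cH:4][cH:13]2)ccn1.[CH2:9]=[CH2:5]`, the pyridine ring sits on C2, and C12, bonded to C2, carries H12. C1, bonded to C12 and C7, carries H1. The ring holds drawn double bonds at C2-C13 and C4-C7, and C1 and C12 are its two saturated carbons. C9 and C5 are the two carbons of the alkyne, with nothing on them but their own hydrogens. H1-C1 breaks and C12-H12 breaks, while H1-C9 forms and H12-C5 forms. The ring ends as a benzene ring with the pyridine ring on C2, and C9-C5, drawn triple on the left, is drawn double on the right.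

As drawn, from left to right, this step is a transfer of two hydrogens from a cyclohexadiene to an alkyne, drawn as one step.

The saddle point and the minima on both sides were optimised at B3LYP-D3(BJ)/def2-SVP, and every other level is a single point on those structures. What barrier does each level give? What reaction energy? How far does each barrier stand from the one at the level of the geometry?

The setting, unless another is named: electronic energy, B3LYP-D3(BJ)/def2-SVP, the gas phase, with a barrier measured from the separated molecules. For the level that produced the structures, the calculation gives a barrier that comes to 22.1 kcal/mol in electronic energy above the separated molecules at B3LYP-D3(BJ)/def2-SVP in the gas phase.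

Another basis set under the same functional yields a barrier that comes to 24.0 kcal/mol in electronic energy above the separated molecules at B3LYP-D3(BJ)/6-31G(d)//B3LYP-D3(BJ)/def2-SVP in the gas phase. The next functional brings a barrier that comes to 30.7 kcal/mol in electronic energy above the separated molecules at M06-2X/6-31G(d)//B3LYP-D3(BJ)/def2-SVP in the gas phase. A second basis set on that functional gives a barrier that comes to 32.4 kcal/mol in electronic energy above the separated molecules at M06-2X/def2-TZVP//B3LYP-D3(BJ)/def2-SVP in the gas phase. Two other functionals remain, and they share the basis set of the geometry's level: one comes to a barrier that comes to 19.3 kcal/mol in electronic energy above the separated molecules at PBE0-D3(BJ)/def2-SVP//B3LYP-D3(BJ)/def2-SVP in the gas phase, the other to a barrier that comes to 27.2 kcal/mol in electronic energy above the separated molecules at ωB97X-D/def2-SVP//B3LYP-D3(BJ)/def2-SVP in the gas phase.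

Now the reaction energies, in the same order of levels. The opening pair is a -53.9 kcal/mol reaction energy in electronic energy between the separate, relaxed molecules of the two sides at B3LYP-D3(BJ)/def2-SVP in the gas phase and a -55.0 kcal/mol reaction energy in electronic energy between the separate, relaxed molecules of the two sides at B3LYP-D3(BJ)/6-31G(d)//B3LYP-D3(BJ)/def2-SVP in the gas phase. Next come a -51.0 kcal/mol reaction energy in electronic energy between the separate, relaxed molecules of the two sides at M06-2X/6-31G(d)//B3LYP-D3(BJ)/def2-SVP in the gas phase and a -49.1 kcal/mol reaction energy in electronic energy between the separate, relaxed molecules of the two sides at M06-2X/def2-TZVP//B3LYP-D3(BJ)/def2-SVP in the gas phase. The closing pair is a -54.2 kcal/mol reaction energy in electronic energy between the separate, relaxed molecules of the two sides at PBE0-D3(BJ)/def2-SVP//B3LYP-D3(BJ)/def2-SVP in the gas phase and a -52.5 kcal/mol reaction energy in electronic energy between the separate, relaxed molecules of the two sides at ωB97X-D/def2-SVP//B3LYP-D3(BJ)/def2-SVP in the gas phase.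

That leaves the distance of each level from the level of the geometry, barrier by barrier. Within the same functional, set against B3LYP-D3(BJ)/def2-SVP, B3LYP-D3(BJ)/6-31G(d)//B3LYP-D3(BJ)/def2-SVP raises the barrier, counted from the separated molecules, by 1.9 kcal/mol; both barriers are in electronic energy in the gas phase.

The next functional has two entries, one for each basis set. For the first of them, set against B3LYP-D3(BJ)/def2-SVP, M06-2X/6-31G(d)//B3LYP-D3(BJ)/def2-SVP raises the barrier, counted from the separated molecules, by 8.6 kcal/mol; both barriers are in electronic energy in the gas phase.

For the second, set against B3LYP-D3(BJ)/def2-SVP, M06-2X/def2-TZVP//B3LYP-D3(BJ)/def2-SVP raises the barrier, counted from the separated molecules, by 10.3 kcal/mol; both barriers are in electronic energy in the gas phase.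

Of the two remaining functionals, the first stands as follows: set against B3LYP-D3(BJ)/def2-SVP, PBE0-D3(BJ)/def2-SVP//B3LYP-D3(BJ)/def2-SVP lowers the barrier, counted from the separated molecules, by 2.8 kcal/mol; both barriers are in electronic energy in the gas phase.

For the last one, set against B3LYP-D3(BJ)/def2-SVP, ωB97X-D/def2-SVP//B3LYP-D3(BJ)/def2-SVP raises the barrier, counted from the separated molecules, by 5.1 kcal/mol; both barriers are in electronic energy in the gas phase.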